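`C[C:3]#[N+:1][CH-:4][C:5](F)=[CH2:2]`

One bond has to be made, C3-C2, and none has to break outright in `C[C:3]#[N+:1][CH-:4][C:5](F)=[CH2:2]>>C[C:3]1=[N:1][CH:4]=[C:5](F)[CH2:2]1`. C5-C2 drops to a single bond and C4-C5 rises to a double bond. C3-N1 is drawn triple on the left and double on the right. The formal charges on N1 and C4 stand in the reactant and are absent from the product, where C3, N1, C4, C5 and C2 make up a five-membered ring, with the methyl group on C3 and the fluorine on C5. As drawn, from left to right, this step is a 1,5-electrocyclisation of a C-vinyl nitrile ylide.

The saddle point and the minima on both sides were optimised at B3LYP-D3(BJ)/def2-SVP; each other level below is a single point on those structures. Two questions stand open. How high is the barrier to closing the ring at each level, and what reaction energy goes with it? How far does each level stand from the level of the optimisation?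

What follows is electronic energy at B3LYP-D3(BJ)/def2-SVP in the gas phase wherever nothing else is named, with each barrier counted from the reactant at its lowest located minimum. The ring closure has a barrier in electronic energy above the reactant at its lowest located minimum at B3LYP-D3(BJ)/def2-SVP in the gas phase that comes to 15.2 kcal/mol. The step as drawn comes with a -36.7 kcal/mol reaction energy in electronic energy between the separate, relaxed molecules of the two sides at B3LYP-D3(BJ)/def2-SVP in the gas phase.

The dispersion term is the first thing to take away. With that term gone, the ring closure has a barrier in electronic energy above the reactant at its lowest located minimum at B3LYP/def2-SVP//B3LYP-D3(BJ)/def2-SVP in the gas phase that comes to 16.9 kcal/mol. At B3LYP-D3(BJ)/def2-SVP, in electronic energy, the D3(BJ) dispersion term lowers the barrier, counted from the reactant at its lowest located minimum, by 1.7 kcal/mol. The reaction side now shows a -35.2 kcal/mol reaction energy in electronic energy between the separate, relaxed molecules of the two sides at B3LYP/def2-SVP//B3LYP-D3(BJ)/def2-SVP in the gas phase.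

Next the basis set changes, with the dispersion term back in place. The calculation then yields a barrier in electronic energy above the reactant at its lowest located minimum at B3LYP-D3(BJ)/def2-TZVP//B3LYP-D3(BJ)/def2-SVP in the gas phase that comes to 14.6 kcal/mol. Beside it stands a -35.4 kcal/mol reaction energy in electronic energy between the separate, relaxed molecules of the two sides at B3LYP-D3(BJ)/def2-TZVP//B3LYP-D3(BJ)/def2-SVP in the gas phase. Set against B3LYP-D3(BJ)/def2-SVP, B3LYP-D3(BJ)/def2-TZVP//B3LYP-D3(BJ)/def2-SVP moves the barrier, counted from the reactant at its lowest located minimum, by 0.6 kcal/mol, which counts as about the same, both in electronic energy in the gas phase.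

Two other functionals are taken on that basis set. The first of them has a barrier in electronic energy above the reactant at its lowest located minimum at M06-2X/def2-TZVP//B3LYP-D3(BJ)/def2-SVP in the gas phase that comes to 15.1 kcal/mol. For the step as drawn it has a -41.7 kcal/mol reaction energy in electronic energy between the separate, relaxed molecules of the two sides at M06-2X/def2-TZVP//B3LYP-D3(BJ)/def2-SVP in the gas phase. Set against B3LYP-D3(BJ)/def2-SVP, M06-2X/def2-TZVP//B3LYP-D3(BJ)/def2-SVP moves the barrier, counted from the reactant at its lowest located minimum, by 0.1 kcal/mol, which counts as about the same, both in electronic energy in the gas phase. The second of them has a barrier in electronic energy above the reactant at its lowest located minimum at PBE0-D3(BJ)/def2-TZVP//B3LYP-D3(BJ)/def2-SVP in the gas phase that comes to 13.4 kcal/mol. Its reaction side shows a -42.8 kcal/mol reaction energy in electronic energy between the separate, relaxed molecules of the two sides at PBE0-D3(BJ)/def2-TZVP//B3LYP-D3(BJ)/def2-SVP in the gas phase. Set against B3LYP-D3(BJ)/def2-SVP, PBE0-D3(BJ)/def2-TZVP//B3LYP-D3(BJ)/def2-SVP lowers the barrier, counted from the reactant at its lowest located minimum, by 1.8 kcal/mol, both in electronic energy in the gas phase.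

The last level changes functional and basis set at once. Here the ring closure has a barrier in electronic energy above the reactant at its lowest located minimum at ωB97X-D/6-311+G(d,p)//B3LYP-D3(BJ)/def2-SVP in the gas phase that comes to 13.3 kcal/mol. The step as drawn comes with a -44.8 kcal/mol reaction energy in electronic energy between the separate, relaxed molecules of the two sides at ωB97X-D/6-311+G(d,p)//B3LYP-D3(BJ)/def2-SVP in the gas phase. Set against B3LYP-D3(BJ)/def2-SVP, ωB97X-D/6-311+G(d,p)//B3LYP-D3(BJ)/def2-SVP lowers the barrier, counted from the reactant at its lowest located minimum, by 1.9 kcal/mol, both in electronic energy in the gas phase.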